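`[Pd+:3](<-[OH:5][B-:1]([c:6]1cccs1)(O)O)([c:2]1cc(-c2ccncc2)cc2c1c(=O)n(cc2)CCC)<-[P:4](C1CCCCC1)(C1CCCCC1)C1CCCCC1`

Around Pd3 sit an aryl group bound through C2, a phosphine and the hydroxy oxygen O5 of a borate, and the step to assess is this one: `[Pd+:3](<-[OH:5][B-:1]([c:6]1cccs1)(O)O)([c:2]1cc(-c2ccncc2)cc2c1c(=O)n(cc2)CCC)<-[P:4](C1CCCCC1)(C1CCCCC1)C1CCCCC1>>[Pd:3](<-[P:4](C1CCCCC1)(C1CCCCC1)C1CCCCC1)(<-[OH:5][B:1](O)O)([c:6]1cccs1)[c:2]1cc(-c2ccncc2)cc2c1c(=O)n(CCC)cc2`

The phosphine is tricyclohexylphosphine, bound through P4. The aryl group is a benzene ring fused to a pyridone, with a pyridyl ring as a substituent and a propyl chain on the pyridone nitrogen. Boron B1 carries a thienyl ring through C6, the oxygen O5 and further hydroxy groups, and O5 links B1 to the metal. C6 already touches Pd3 at the start, though the drawing shows no bond between the two. What happens here is a transmetalation from a bound boronate. The bond Pd3-C6 is completed, and C6-B1 is lost. In the end drawing O5 stays on Pd3 through its arrow, and the charges on Pd3 and B1 are gone. Behind the geometries and energies stands the neural network potential OrbMol v2.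

The forecaster took palladium as a cationic, square-planar centre and the borate as anionic, which made the start an internal ion pair already held by the oxygen link and by contact between the thienyl ipso carbon and the metal. Little reorganisation seemed necessary, since C6 only had to slide from a shared position onto the metal while B1 relaxed from tetrahedral to planar. The electron-rich thienyl ring was judged a good migrating group and the cationic metal electrophilic, which pointed to a low barrier, kept from vanishing by the bulk of the phosphine and the rigid ring through palladium, oxygen, boron and carbon. The forecaster also called the step clearly downhill, as charge separation disappeared in the gas phase, a strong metal-carbon bond formed and neutral boric acid gained planar stabilisation. Some of that gain was thought to be returned, as O5 became a weakly bound neutral donor opposite the strongly donating aryl C2. The saddle point was placed early to central, with the forming bond almost complete and the breaking bond only moderately stretched.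

This is one step of the cycle, from a complex treated as already formed. The calculation proceeds from that complex. The potential approximates ωB97M-V/def2-TZVPD. The geometry of the saddle point comes first. Around Pd3, C6 faces P4 and O5 faces C2 at the saddle point. At the transition state Pd3-C6 is 2.16 Å; it is 2.34 Å at the start and 2.04 Å at the end, and the guess for the forming bond at the saddle point, 2.20 Å, was 0.04 Å too long. At the start C6-B1 is 1.66 Å, at the transition state 1.97 Å, and for the breaking bond at the saddle point the guess was 1.85 Å, 0.12 Å too short. The bonds that stay at the metal come next. Pd3-O5 passes from 2.15 Å at the start to 2.16 Å at the saddle, and Pd3-C2 is 1.97 Å at the start, 1.97 Å in the transition structure and 1.96 Å at the end. Pd3-P4 stands at 2.33 Å at the saddle point, against 2.29 Å at the start and 2.40 Å at the end. The angle C2-Pd3-O5 is 169° at the start, 166° at the saddle point and 167° at the end. Boron is read through its oxygens. The total of the angles between the oxygens at B1 is 331° at the start, 341° in the transition state and 360° at the end.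

Energies finish the answer. Gas-phase electronic energy is meant, counted from the first minimum. The calculation places a 6.9 kcal/mol barrier on this step. The barrier is that of a single starting conformer. For the barrier the forecast was 9.0 kcal/mol, 2.1 kcal/mol too high. The same profile requires 12.6 kcal/mol for the reverse step. The step ends 5.7 kcal/mol below its start, and the guess for end minus start, -18.0 kcal/mol, ended up 12.3 kcal/mol too low.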